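`C[c:8]1[n:4][n:9][n:7](-c2ccc(OC(F)(F)F)cc2)[n:1]1`

The bonds to account for are C8-N4, N7-N9, C8-N1 and N9-N4, all four of them within the ring of the reactant in `C[c:8]1[n:4][n:9][n:7](-c2ccc(OC(F)(F)F)cc2)[n:1]1>>C[C:8]#[N+:1][N-:7]c1ccc(OC(F)(F)F)cc1.[N:4]#[N:9]`. The step drawn here, read from left to right, is a loss of dinitrogen from a 2,5-disubstituted tetrazole to a nitrile imine.

The reactant is a tetrazole, a five-membered ring of one carbon and four nitrogen atoms, and it carries two substituents. Going round the ring from the carbon, the atoms run C8, N4, N9, N7, N1, and N1 is bonded back to C8. C8 bears a methyl group. N7 bears a phenyl ring, and that phenyl ring carries a trifluoromethoxy group para to its bond to N7. N4, N9 and N1 bear no substituent. The carbon C8 thus stands between the ring nitrogens N1 and N4, and the substituted nitrogen N7 stands between N1 and N9.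

Two ring bonds break: C8-N4 and N7-N9. No bond forms between atoms that were apart, for the other two bonds on the list, C8-N1 and N9-N4, join atoms that are already neighbours in the ring. With C8-N4 and N7-N9 gone, the ring is cut at two places into two fragments, and one molecule has become two. One fragment holds N4 and N9, joined to each other and to nothing else: this is dinitrogen, and N9-N4 is drawn there as a triple bond. The other fragment is an open chain of C8, N1 and N7, with the methyl group still on C8 and the phenyl ring still on N7. In that chain C8-N1 is drawn as a triple bond. N1 stays joined to N7 and carries a formal positive charge, while N7 carries a formal negative charge. This chain is the nitrile imine, neutral overall, with its two formal charges on neighbouring atoms; the tetrazole as drawn has no formal charges. The bond from C8 to the methyl carbon and the bond from N7 to the phenyl ring stand among neither the bonds that break nor those that change their order.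

Energies are electronic, at B3LYP-D3(BJ)/def2-SVP in the gas phase, counted from the minimum at the reactant end of the path; how far a bond has come means the share made of its change in Wiberg bond order between the path's two ends. 38.3 kcal/mol is the barrier, +17.4 kcal/mol the reaction energy. The saddle point in numbers: C8-N4 1.78 Å (bond order 0.54) and N7-N9 2.19 Å (bond order 0.31). The 74 steps of its class, computed alike, have a median of 68% for how far the two breaking bonds have come at the saddle point, and eight of ten lie between 67% and 71%; here it is 68% on the mean: this step lies at that median. Of these steps the half with a reaction energy of +20.4 kcal/mol or under has its saddle points at a median of 68%, the other half at 69%: within a point of each other: in this class the two halves do not part; this step is of the less uphill half. Three classes computed alike, in the order of their median reaction energies, each with that median and with the median of how far the bonds have come at its saddle points: 166 steps of the kind a 1,3-dipolar cycloaddition of a nitrile ylide to an alkene: -61.9 kcal/mol, 23%; 657 steps of the kind a 1,3-dipolar cycloaddition of a diazo compound to an alkene: -23.3 kcal/mol, 34%; this step's own class, 74 steps: +20.4 kcal/mol, 68%. Eight of ten or more of the steps of this step's class keep within 3 points of its median; allow for as much on a next step of the class. At the more reliable ωB97M-V/def2-TZVP the median reaction energy for the 1,3-dipolar cycloaddition of a nitrile ylide to an alkene would be about -70 kcal/mol in place of -61.9 kcal/mol. At ωB97M-V/def2-TZVP the median reaction energy for the 1,3-dipolar cycloaddition of a diazo compound to an alkene would be about -31 kcal/mol in place of -23.3 kcal/mol.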